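Start at the reactant end of the path, where no bond has begun to change and each molecule still has its bonds as drawn. The whole reaction runs `C=C[C:1]#[N+:6][O-:9].C/[CH:4]=[N:2]/c1ccc(F)cc1>>C=C[C:1]1=[N:6][O:9][C@H:4](C)[N:2]1c1ccc(F)cc1`. The step drawn here, read from left to right, is a 1,3-dipolar cycloaddition of a nitrile oxide to an imine.

Take the nitrile oxide. Its reacting part is a chain of three atoms, C1, N6 and O9, with C1 triply bonded to N6 and N6 singly bonded to O9. As drawn, N6 carries a formal plus charge and O9 a formal minus charge. O9 is the end of the chain and has no other neighbour. C1 has one further neighbour, a vinyl group, whose carbon-carbon double bond stands right next to the reacting carbon and is the same on both sides of the arrow.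

In the imine the reacting pair is C4 and N2, joined by a double bond. C4 carries a methyl group and one hydrogen. N2 carries a benzene ring, and that ring has a fluorine para to N2.

Now go from these structures to the product. Two new bonds are needed, one at each end of the three-atom chain. C1-N2 forms, a new bond between the carbon of the nitrile oxide and the nitrogen of the imine. O9-C4 forms, a new bond between the oxygen and the imine carbon. C1-N6 drops to a double bond, and N2-C4 drops to a single bond. N6-O9 is drawn as a single bond on both sides of the arrow, and the formal charges on N6 and O9 are gone in the product as drawn.

The product is a neutral five-membered ring that runs C1, N6, O9, C4, N2 and back to C1. In it C1 keeps the vinyl group and holds the double bond to N6. C4 keeps its methyl group and its hydrogen, is bonded to O9 and N2, and is drawn as a stereocentre. N2 keeps the fluorinated ring and is bonded to C1 and C4.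

Between the two ends the path passes the saddle point, where the reacting atoms form a ring of five atoms. How much of the change in C1-N2 and O9-C4 has happened at that point?

How far a bond has come means the share that it has made of its change in Wiberg bond order between the path's two ends; energies are electronic, at B3LYP-D3(BJ)/def2-SVP, in the gas phase, counted from the complex of the two partners. The step has a barrier of 14.9 kcal/mol and a reaction energy of -27.6 kcal/mol. The saddle point has C1-N2 at 2.01 Å (bond order 0.35) and O9-C4 at 2.42 Å (bond order 0.17). On the mean the two forming bonds have come 25% of their way at the saddle point; the 35 steps of its class computed alike show a median of 24%, eight of ten between 20% and 27%: this step lies inside that span. Of these steps the half with a reaction energy of -33.2 kcal/mol or under has its saddle points at a median of 23%, the other half at 25%: in this class the bonds have come less far at the saddle points of the more downhill steps; this step is of the less downhill half. Its class beside two others computed alike, in the order of their median reaction energies; each gives that median and the median of how far the bonds have come at the saddle points: 156 steps of the kind a 1,3-dipolar cycloaddition of a nitrile imine to an alkyne: -108.0 kcal/mol, 15%; this step's own class, 35 steps: -33.2 kcal/mol, 24%; 73 steps of the kind a selenoxide syn elimination: -6.7 kcal/mol, 46%. In this step's class the bonds have come within 4 points of the class's median in eight of ten or more of the steps: so much to allow for on a next step of the class; less far the more downhill that next step is.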